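At the reactant end of the path two species lie side by side: the methoxide ion `C[O-:9]`, whose formal negative charge rests on O9, and the primary alkyl bromide `C[CH:1](C)[CH2:7][Br:5]`. In the bromide, C1 carries two methyl groups, the hydrogen H1 and the methylene carbon C7, and C7 in turn carries Br5. The products are methanol `C[OH:9]`, the alkene `[CH2:7]=[C:1](C)C` and free bromide `[Br-:5]`. Reading one side against the other gives the list of events. O9-H1 forms. H1-C1 breaks. C7-Br5 breaks. C1-C7, drawn single in the bromide, rises to a double bond in the alkene. The formal charge that begins on O9 ends on Br5. The transition state located in the calculation has the anti shape.

The drawn structures leave several things open. Does the path run through one stage or through several? Where along it does the energy reach its top, and how high is that top? Does the hydrogen leave C1 as it arrives at O9, or does one of these two events run ahead of the other? And where do the atoms stand once the top has been passed?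

Two conventions are needed for what comes next. For the electronic descriptors, the bond orders are of Wiberg's kind, in the IAO basis and the charges are IAO charges. For the energies, the level is B3LYP-D3(BJ)/ma-def2-SVP (with p functions on hydrogen) in a conductor-like polarizable continuum model of acetonitrile and the energies are given in electronic energy, unless something else is named; a barrier is counted from the complex of the two partners; the geometries were optimised in that medium too.

On the number of stages, the path has a single stage. The position of the top is then a matter of locating one point, and the transition state lies at 36% of the stretch of the path in which the bonds change. What deserves attention there is the hydrogen H1 between its two partners, and the distance from C7 to Br5; in the computed path, at 36% of the stretch of the path in which the bonds change the electronic energy at B3LYP-D3(BJ)/ma-def2-SVP (with p functions on hydrogen) in a conductor-like polarizable continuum model of acetonitrile is 4.1 kcal/mol above the complex of the two partners, with O9-H1 at 1.52 Å (bond order 0.23), H1-C1 at 1.21 Å (0.63), C7-Br5 at 2.33 Å (0.57). By a separate criterion, judged by how far the bond changes have come, the transition state is early.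

The height of this point is the path's own barrier, which the optimisation level renders as a 4.1 kcal/mol barrier in electronic energy above the complex of the two partners at B3LYP-D3(BJ)/ma-def2-SVP (with p functions on hydrogen) in a conductor-like polarizable continuum model of acetonitrile. A single-point evaluation on the same geometries returns an 8.3 kcal/mol barrier in electronic energy above the complex of the two partners at ωB97M-V/def2-TZVP//B3LYP-D3(BJ)/ma-def2-SVP (with p functions on hydrogen) in a conductor-like polarizable continuum model of acetonitrile. Both values belong to the same structures, and both are model results.

The question of the hydrogen transfer concerns only the two bonds that share H1. For these, along the path H1-C1 and O9-H1 change together. At the top itself, at the transition state, H1-C1 and O9-H1 are about equally far along. The midpoints of the individual changes can be quoted bond by bond: O9-H1 reaches half of its change at 44% of the stretch of the path in which the bonds change, H1-C1 reaches half of its change at 44% of that stretch, and C7-Br5 reaches half of its change at 42% of that stretch.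

It remains to look at the product side of the path, where the points of interest are whether the former H1 now belongs to O9 and what is left between C7 and Br5: at 75% of the stretch of the path in which the bonds change the electronic energy at B3LYP-D3(BJ)/ma-def2-SVP (with p functions on hydrogen) in a conductor-like polarizable continuum model of acetonitrile is 20.0 kcal/mol below the complex of the two partners, with O9-H1 at 0.99 Å (bond order 0.75), H1-C1 at 1.83 Å (0.09), C7-Br5 at 2.64 Å (0.09).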